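`CO[C@:5]1(c2ccncc2)[CH:6]=[CH:9][C:7]1=O`

Look at C5, class. It carries a methoxy group and a six-membered ring with one nitrogen, attached through the ring carbon opposite the nitrogen, and it is bonded to C6 and to C7, the carbonyl carbon. C5 has four different groups around it, so it is a stereocentre. Next to it, C6 and C9 each carry one hydrogen and share a double bond. What kind of ring is this? A four-membered ring of carbon atoms, a cyclobutenone, with the carbonyl group and the alkene both inside it.

Here is the reaction as drawn: `CO[C@:5]1(c2ccncc2)[CH:6]=[CH:9][C:7]1=O>>CO/[C:5](c1ccncc1)=[CH:6]\[CH:9]=[C:7]=O`.

What becomes of the ring? Walk along the product and you find an open chain that runs C5, C6, C9, C7 and ends at the oxygen. One molecule goes in, one comes out, and the atoms are the same. So which bond has to go? C7-C5 breaks, and no bond forms. The other three ring bonds change as drawn. C6-C5 rises to a double bond. C9-C6 drops to a single bond. C7-C9 rises to a double bond. What is C7 now? It has two double bonds, one to C9 and one to oxygen, and that makes the end of the chain a ketene. The methoxy group and the nitrogen ring stay on C5, which has three neighbours in the product and is no stereocentre there. In the product as drawn, the methoxy group and C9 lie on the same side of the C6-C5 double bond, with the nitrogen ring on the other side.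

How high is the saddle point between these two structures?

Each number in a solvent rests on single points at the gas-phase geometries, in electronic energy at B3LYP-D3(BJ)/def2-SVP, and is set against the gas phase; the barrier is counted from the minimum at the reactant end of the path; up to 0.5 kcal/mol counts as about the same. The calculation gives this ring opening a barrier of 26.0 kcal/mol in the gas phase. In the conductor-like model acetonitrile raises the barrier by 0.7 kcal/mol and toluene raises it by 0.5 kcal/mol: the second counts as about the same as in the gas phase. In SMD acetonitrile raises the barrier by 0.8 kcal/mol and toluene raises it by 0.6 kcal/mol. For each solvent the two continuum models, the conductor-like one and SMD, give barriers within 0.5 kcal/mol of each other. Charges are IAO charges. The labelled atoms are C5, which bears the methoxy group, C6 and C9, the alkene carbons of the reactant, and C7, the carbonyl carbon: C7-C5 breaks, C6-C5 rises to a double bond, C7-C9 rises to a double bond and C9-C6 drops to a single bond. At the transition state the labelled atoms bear about as much charge, signs aside, as at the reactant end of the path. In every 100 steps computed alike whose labelled atoms bear about as much charge, signs aside, at the transition state, acetonitrile in the conductor-like model lowers the barrier in 51, raises it in 16 and leaves it about the same in 33: this step belongs to the 16 with the higher barrier; in SMD acetonitrile raises this step's barrier.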